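Start with the reactant, its reacting atoms labelled: `CC[C@@:2]1(C2CCCC2)[CH2:5][C:4](=O)[O:3]1`. Read it slowly with me. C2 carries an ethyl group and a cyclopentyl group, it is bonded to the ring oxygen O3, and it holds no hydrogen. C5 is a ring methylene, bonded to C2 on one side and to C4 on the other. C4 is the carbonyl carbon: it holds a doubly bonded oxygen and is also bonded to O3. How large is the ring? It has four atoms.

Now the whole step as drawn: `CC[C@@:2]1(C2CCCC2)[CH2:5][C:4](=O)[O:3]1>>CC[C:2](C1CCCC1)=[CH2:5].O=[C:4]=[O:3]`.

As drawn, from left to right, this step is a loss of carbon dioxide from a beta-lactone ([2+2] cycloreversion to an alkene).

Which bonds change? Compare the two sides. C5-C4 breaks. C2-O3 breaks. C5-C2 rises to a double bond, and O3-C4 rises to a double bond. Each of the four labelled atoms sits in two of these changes. On one side of the arrow stands the lactone; on the other stand the alkene and carbon dioxide.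

So what is open? How high is the saddle point between these two ends, and when somebody says "the barrier", which number do they mean? One saddle point can be quoted as several numbers, all of them correct. Let us walk through them, starting from the bare electronic energy.

One convention comes before any number: what follows is electronic energy at ωB97M-V/def2-TZVP on geometries from B3LYP-D3(BJ)/def2-SVP in the gas phase wherever nothing else is named, with each barrier counted from the reactant at its lowest located minimum.

Here the step has a barrier of 36.6 kcal/mol in electronic energy above the reactant at its lowest located minimum at ωB97M-V/def2-TZVP//B3LYP-D3(BJ)/def2-SVP in the gas phase.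

Is that the number to quote? It is one of them. Now bring in the vibrations. Zero-point energy is the vibrational energy a molecule keeps even in its lowest vibrational state.

With that term in place, the step shows a barrier of 34.2 kcal/mol in electronic energy with zero-point energy above the reactant at its lowest located minimum at ωB97M-V/def2-TZVP//B3LYP-D3(BJ)/def2-SVP in the gas phase. As a correction, going from electronic energy to electronic energy with zero-point energy at B3LYP-D3(BJ)/def2-SVP in the gas phase lowers the barrier, counted from the reactant at its lowest located minimum, by 2.4 kcal/mol.

What about enthalpy? The step has a barrier of 34.6 kcal/mol in enthalpy above the reactant at its lowest located minimum at ωB97M-V/def2-TZVP//B3LYP-D3(BJ)/def2-SVP in the gas phase. As a correction, going from electronic energy to enthalpy at B3LYP-D3(BJ)/def2-SVP in the gas phase lowers the barrier, counted from the reactant at its lowest located minimum, by 2.0 kcal/mol.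

And free energy? The harmonic treatment gives a barrier of 33.3 kcal/mol in free energy (harmonic, 1 atm) above the reactant at its lowest located minimum at ωB97M-V/def2-TZVP//B3LYP-D3(BJ)/def2-SVP in the gas phase. Seen from the bare electronic number, going from electronic energy to free energy (harmonic, 1 atm) at B3LYP-D3(BJ)/def2-SVP in the gas phase lowers the barrier, counted from the reactant at its lowest located minimum, by 3.3 kcal/mol.

What about the low modes? Treated after Grimme, they give a barrier of 33.7 kcal/mol in free energy (low modes after Grimme, 1 atm) above the reactant at its lowest located minimum at ωB97M-V/def2-TZVP//B3LYP-D3(BJ)/def2-SVP in the gas phase.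

One setting remains, the standard state. The harmonic treatment at the other standard state gives a barrier of 33.3 kcal/mol in free energy (harmonic, 1 M) above the reactant at its lowest located minimum at ωB97M-V/def2-TZVP//B3LYP-D3(BJ)/def2-SVP in the gas phase. The treatment after Grimme at that standard state gives a barrier of 33.7 kcal/mol in free energy (low modes after Grimme, 1 M) above the reactant at its lowest located minimum at ωB97M-V/def2-TZVP//B3LYP-D3(BJ)/def2-SVP in the gas phase.

Where does the step lead? The step has a reaction energy in electronic energy between the minima at the two ends of the path at ωB97M-V/def2-TZVP//B3LYP-D3(BJ)/def2-SVP in the gas phase that comes to -6.8 kcal/mol. The same path also has a reaction energy in electronic energy between the minima at the two ends of the path at B3LYP-D3(BJ)/def2-SVP in the gas phase that comes to -9.3 kcal/mol.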